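`[N-:7]=[N+:3]=[O:2].CC(C)[C:9]#[C:6]C`

Look at the alkyne as drawn and ask what sits on each reacting carbon. C9 carries an isopropyl group, C6 carries a methyl group, and the triple bond C6-C9 joins them. The other partner is a chain of three atoms, O2, N3 and N7, with N3 in the middle bearing a formal positive charge and N7 bearing a formal negative charge. Here is the reaction as drawn: `[N-:7]=[N+:3]=[O:2].CC(C)[C:9]#[C:6]C>>CC(C)[c:9]1[n:7][n:3][o:2][c:6]1C`. The step drawn here, read from left to right, is a 1,3-dipolar cycloaddition of nitrous oxide to an alkyne. Read the labels across the arrow: O2 is now bonded to C6, and N7 to C9. So two bonds form, O2-C6 and N7-C9, and a ring of five atoms closes.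

How high is the barrier to this step? Which kind of energy do you quote, and from which zero do you count? Each choice gives its own number for the same saddle point. Take the convention to begin with: what follows is electronic energy at ωB97M-V/def2-TZVP on geometries from B3LYP-D3(BJ)/def2-SVP in the gas phase, with each barrier counted from the separated molecules, wherever nothing else is named. The calculation finds a barrier of 28.2 kcal/mol in electronic energy above the separated molecules at ωB97M-V/def2-TZVP//B3LYP-D3(BJ)/def2-SVP in the gas phase.

What happens when the vibrations enter? Zero-point energy brings you to a barrier of 29.0 kcal/mol in electronic energy with zero-point energy above the separated molecules at ωB97M-V/def2-TZVP//B3LYP-D3(BJ)/def2-SVP in the gas phase. Go on to enthalpy, and you have a barrier of 28.2 kcal/mol in enthalpy above the separated molecules at ωB97M-V/def2-TZVP//B3LYP-D3(BJ)/def2-SVP in the gas phase. And free energy? There you arrive at a barrier of 40.5 kcal/mol in free energy (harmonic, 1 atm) above the separated molecules at ωB97M-V/def2-TZVP//B3LYP-D3(BJ)/def2-SVP in the gas phase. Going from electronic energy to free energy (harmonic, 1 atm) at B3LYP-D3(BJ)/def2-SVP in the gas phase raises the barrier, counted from the separated molecules, by 12.3 kcal/mol. The treatment of low modes after Grimme gives each vibration an entropy between that of a harmonic oscillator and that of a free rotor, closer to the rotor the softer the vibration, while zero-point energy and enthalpy stay harmonic. That treatment yields a barrier of 40.3 kcal/mol in free energy (low modes after Grimme, 1 atm) above the separated molecules at ωB97M-V/def2-TZVP//B3LYP-D3(BJ)/def2-SVP in the gas phase. Now what about the standard state? Harmonic modes yield a barrier of 38.6 kcal/mol in free energy (harmonic, 1 M) above the separated molecules at ωB97M-V/def2-TZVP//B3LYP-D3(BJ)/def2-SVP in the gas phase. The Grimme treatment yields a barrier of 38.4 kcal/mol in free energy (low modes after Grimme, 1 M) above the separated molecules at ωB97M-V/def2-TZVP//B3LYP-D3(BJ)/def2-SVP in the gas phase.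

From where do you count? Every barrier so far starts from the separated molecules. The two partners also form a complex, and that minimum at the reactant end of the path is a zero of its own. Counting from it, you get a barrier of 31.6 kcal/mol in electronic energy above the complex of the two partners at ωB97M-V/def2-TZVP//B3LYP-D3(BJ)/def2-SVP in the gas phase. For free energy from the same complex, the calculation has a barrier of 35.4 kcal/mol in free energy (harmonic, 1 atm) above the complex of the two partners at ωB97M-V/def2-TZVP//B3LYP-D3(BJ)/def2-SVP in the gas phase. How far apart do the two zeros lie? Counted from the complex of the two partners the barrier in electronic energy at B3LYP-D3(BJ)/def2-SVP in the gas phase is 4.6 kcal/mol higher than counted from the separated molecules. Keep basis-set superposition in mind: with a double-zeta basis, partners that sit close use each other's basis functions, so the complex and the saddle point both come out a few kcal/mol too low relative to the separated molecules.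

Where does the step lead? The path shows a reaction energy of -39.2 kcal/mol in electronic energy between the minima at the two ends of the path at B3LYP-D3(BJ)/def2-SVP in the gas phase. The step has a reaction energy of -41.7 kcal/mol in electronic energy between the minima at the two ends of the path at ωB97M-V/def2-TZVP//B3LYP-D3(BJ)/def2-SVP in the gas phase.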